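I start with what is drawn. The hydroxy member is `[CH2:9]=[C:2](C)/[N:1]=[CH:8]\O`. The methyl member is `[CH2:9]=[C:2](C)/[N:1]=[CH:8]\C`. In both, a chain of four atoms runs C9, C2, N1, C8. C2 carries a methyl group in both, and that stays fixed. The one change is the group on C8: hydroxy in one member, methyl in the other. C8 is a chain end. The change sits on a reacting atom.

Now I close the chain. C8-C9 forms. C2-C9 drops to a single bond. C8-N1 drops to a single bond. C2-N1 rises to a double bond. The products are `CC1=NC(O)C1` and `CC1=NC(C)C1`, each with a ring of four atoms.

What would the group on C8 do to this closure? The forecaster reasoned that the C8 group would have to rotate inward as the ring closed. It expected a penalty for the methyl group on that turn. It expected a heavier penalty for the hydroxy group, with the oxygen lone pair pushed against the developing bond between C8 and C9. The forecaster also reasoned that the hydroxy group would stabilize the open reactant by conjugation with the imine. That stabilization should be lost once C8 became a saturated ring carbon. The forecaster expected only a weak loss for the methyl group. Both effects should point the same way. The forecaster concluded that the methyl member would have the lower barrier, and it guessed a size for the gap.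

Unless something else is named, an energy here is an electronic energy at ωB97M-V/def2-TZVP on geometries from B3LYP-D3(BJ)/def2-SVP in the gas phase, and a barrier is counted from the minimum at the reactant end of the path. On the direction of the effect: the blind forecast that the methyl member would have the lower barrier holds: the barrier in electronic energy above the minimum at the reactant end of the path at ωB97M-V/def2-TZVP//B3LYP-D3(BJ)/def2-SVP in the gas phase for the methyl member, 42.3 kcal/mol, is lower than that for the hydroxy member, 49.1 kcal/mol. The blind forecast of 6.0 kcal/mol for the gap by which the methyl member would lie below the other, both barriers taken in electronic energy above the minimum at the reactant end of the path at ωB97M-V/def2-TZVP//B3LYP-D3(BJ)/def2-SVP in the gas phase, came out 0.8 kcal/mol too small, which counts as a hit. In the calculation, the barrier in electronic energy above the minimum at the reactant end of the path at ωB97M-V/def2-TZVP//B3LYP-D3(BJ)/def2-SVP in the gas phase of the hydroxy member lies 6.8 kcal/mol above that of the methyl member. I check the barriers once more. The methyl member shows a barrier of 42.9 kcal/mol in electronic energy above the minimum at the reactant end of the path at B3LYP-D3(BJ)/def2-SVP in the gas phase for the methyl member. The hydroxy member shows a barrier of 49.7 kcal/mol in electronic energy above the minimum at the reactant end of the path at B3LYP-D3(BJ)/def2-SVP in the gas phase for the hydroxy member.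

Now I go to the two transition states. The bond orders are of Wiberg's kind, in the IAO basis and the charges are IAO charges, at B3LYP-D3(BJ)/def2-SVP. The bond to ask about is C8-C9, the one that forms on the changed atom. How long is it at the saddle point? C8-C9 at the transition state of the methyl member, 2.17 Å, and that bond at the transition state of the hydroxy member, 2.16 Å, are about the same. Where does each saddle point sit on its path? The transition state is central in both members. Next, the atom that carries the change. I read the charge on C8. The charge on C8 at the transition state of the hydroxy member, 0.25 e, is more positive than that at the transition state of the methyl member, 0.08 e. Then the other end of the forming bond. I read the charge on C9. The charge on C9 at the transition state of the hydroxy member, -0.42 e, is more negative than that at the transition state of the methyl member, -0.38 e. Where does each step end? The reaction energy in electronic energy between the minima at the two ends of the path at ωB97M-V/def2-TZVP//B3LYP-D3(BJ)/def2-SVP in the gas phase for the methyl member, -0.4 kcal/mol, is lower than that for the hydroxy member, 4.8 kcal/mol. Does the barrier go along with the charge on C9 here? In this pair the lower barrier in electronic energy above the minimum at the reactant end of the path at ωB97M-V/def2-TZVP//B3LYP-D3(BJ)/def2-SVP in the gas phase goes with the less negative charge on C9 at the transition state.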